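`C[CH:5]=[N+:6]=[N-:4].C1C[CH:8]=[C:3](C2OCCO2)C1`

Let me think this through. I start with the ring of five atoms in which the bonds change: C5, N6, N4, C3 and C8. Here is the reaction as drawn: `C[CH:5]=[N+:6]=[N-:4].C1C[CH:8]=[C:3](C2OCCO2)C1>>C[C@@H:5]1[N:6]=[N:4][C@:3]2(C3OCCO3)CCC[C@H:8]12`. As drawn, from left to right, this step is a 1,3-dipolar cycloaddition of a diazo compound to an alkene.

I read the left side atom by atom. The diazo compound is `C[CH:5]=[N+:6]=[N-:4]`. C5 carries a methyl group and one hydrogen, and it is double-bonded to N6. N6 stands in the middle of the chain and bears the plus charge. N4 stands at the end of the chain and bears the minus charge. The alkene is `C1C[CH:8]=[C:3](C2OCCO2)C1`. Its ring has five carbons, and C8 and C3 are the two carbons of its double bond. C8 carries one hydrogen. C3 carries no hydrogen. It carries a second ring instead, one with two oxygens and three carbons.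

Now the right side. C5 is bonded to C8, and N4 is bonded to C3. Those are the two new bonds, C5-C8 and N4-C3. C5-N6 drops to a single bond. C8-C3 drops to a single bond. N6-N4 is drawn double on both sides. The formal charges are gone. C5, C8 and C3 are stereocentres in the drawn product. Every atom on the left stands on the right. I commit to that reading and turn to the calculation.

First I fix what the numbers mean. What follows is electronic energy at B3LYP-D3(BJ)/def2-SVP in the gas phase, with each barrier counted from the complex of the two partners, wherever nothing else is named. By bond order is meant the Wiberg bond order in the IAO basis, by charge the IAO charge. The path has a single stage.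

I keep my eyes on C5 and C8, and on N4 and C3. Once 1% of the stretch of the path in which the bonds change lies behind, the electronic energy at B3LYP-D3(BJ)/def2-SVP in the gas phase has come to 7.2 kcal/mol above the complex of the two partners; C5-C8 measures 2.70 Å (bond order 0.06), N4-C3 measures 2.65 Å (0.05).

Where does the transition state lie? 35% of the stretch of the path in which the bonds change lies before the transition state.

How high is the climb to it? The calculation gives a 14.9 kcal/mol barrier in electronic energy above the complex of the two partners at B3LYP-D3(BJ)/def2-SVP in the gas phase. Beside it the calculation puts a 16.7 kcal/mol barrier in electronic energy above the complex of the two partners at ωB97M-V/def2-TZVP//B3LYP-D3(BJ)/def2-SVP in the gas phase.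

How far have the two forming bonds changed there? The two forming bonds have made 30% of their change in bond order at the transition state, on average: by that measure (under 40% early, over 60% late) it is early; where it lies on the way, in per cent of the stretch, is another measure.

I go on along the path and stay with C5-C8 and N4-C3. Once 97% of the stretch of the path in which the bonds change lies behind, the electronic energy at B3LYP-D3(BJ)/def2-SVP in the gas phase has come to 24.6 kcal/mol below the complex of the two partners; C5-C8 measures 1.59 Å (bond order 0.95), N4-C3 measures 1.68 Å (0.85).

I note that the point at 97% of that stretch is not the path's end: its energy stands 8.6 kcal/mol above the minimum at the product end of the path. The whole step comes to a -33.2 kcal/mol reaction energy in electronic energy between the minima at the two ends of the path at B3LYP-D3(BJ)/def2-SVP in the gas phase. This step's reaction energy is better taken from ωB97M-V/def2-TZVP, which on the same geometries gives -41.1 kcal/mol.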